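`C[C:9]1=[N:2][C@H:7](C)[CH2:5]1>>C[C:9](/[N:2]=[CH:7]/C)=[CH2:5]`

`C[C@@H:7]1[CH2:5][C:9](c2c(F)c(F)c(F)c(F)c2F)=[N:2]1>>C/[CH:7]=[N:2]/[C:9](c1c(F)c(F)c(F)c(F)c1F)=[CH2:5]`

The two reactions shown share their class: either one, taken from left to right as drawn, is a four-electron ring opening of a 1-azetine.

Both reactions rest on the same four labelled atoms, C5, C7, N2 and C9, and the same bonds change between them. The left-hand side of the methyl member and of the pentafluorophenyl member is a four-membered ring in the sequence C9, N2, C7, C5, closed by the C5-C7 bond; C5 is the ring methylene, and C7 is a ring carbon bearing a methyl group and a hydrogen. The right-hand side of each is an open chain in the sequence C5, C9, N2, C7, with C5 as a methylene end. The C5-C7 bond breaks, and no bond forms between atoms that are unbonded on the left-hand side. C9-N2 drops to a single bond, C5-C9 rises to a double bond, and N2-C7 rises to a double bond. The one group that is changed is the substituent on C9: a methyl group in the methyl member, a pentafluorophenyl group in the pentafluorophenyl member, joined to C9 through a carbon of its six-membered ring. On each side of the reaction that group sits on an atom whose bonds change. It stands next to N2 and next to C5, each bonded to C9 on both sides. C7, the other end of the broken bond, is two bonds from C9 on both sides, through N2.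

Two reaction energies within 1.0 kcal/mol of each other are too close to call; otherwise the more negative one is named as the lower; for both members the reaction energy is taken between the reactant and the product, each at its lowest located minimum, right-hand side less left-hand side; the reaction energies compared are electronic ones, for the gas phase; the four numbers rest on the structures optimised at B3LYP-D3(BJ)/def2-SVP.

At B3LYP/def2-SVP the methyl member shows a reaction energy of -5.7 kcal/mol, the pentafluorophenyl member one of -4.5 kcal/mol: a difference of 1.2 kcal/mol, and the methyl member lies lower.

At B3LYP-D3(BJ)/def2-SVP, -5.6 kcal/mol is computed as the reaction energy of the methyl member, -5.0 kcal/mol as that of the pentafluorophenyl member: a difference of 0.6 kcal/mol, too close to call.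

The pentafluorophenyl member's reaction energy less the methyl member's equals the energy of an exchange on paper, in which the pentafluorophenyl member's reaction runs forwards and the methyl member's backwards.

On going from B3LYP/def2-SVP to B3LYP-D3(BJ)/def2-SVP the reaction energy of the methyl member shifts by +0.1 kcal/mol, the one of the pentafluorophenyl member by -0.5 kcal/mol; with its sign, the difference is +1.2 kcal/mol before and +0.6 kcal/mol after the change, 0.6 kcal/mol apart.

For 399 pairs from 336 reactions of the class, this change of level shifts a reaction energy by 1.0 kcal/mol and the difference within a pair by 0.3 kcal/mol, median sizes; in eight pairs out of ten the difference changes by at most 0.7 kcal/mol; a lower member is named at B3LYP/def2-SVP in 312 pairs; at B3LYP-D3(BJ)/def2-SVP that member stays lower in 297, gives way in 1, and the call is too close in 14; this pair was itself counted.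

If the pair is a new one of this class, estimate the difference at B3LYP-D3(BJ)/def2-SVP by the one at B3LYP/def2-SVP; eight times out of ten the two lie within 0.7 kcal/mol; in 297 of the 312 ranked pairs the lower member stays the same; single reaction energies are shifted at least twice as much, 1.0 kcal/mol against 0.3 kcal/mol in the median; what is measured is the change of level, not the error of either level.

In this pair the difference changes by 0.6 kcal/mol, within the rule's 0.7 kcal/mol; at B3LYP/def2-SVP the lower reaction energy belongs to the methyl member; at B3LYP-D3(BJ)/def2-SVP the call is too close.

How often such an estimate holds was counted on some computed cases of the class; for further cases it may hold less often.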